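`N#C[C:4]#[N+:1][O-:6].N#C/[CH:8]=[CH:9]/Cl`

Two bonds have to be made here, C4-C9 and O6-C8, and none has to be broken outright. The partners are `N#C[C:4]#[N+:1][O-:6]`, a chain in which C4 carries a cyano group and is triply bonded to N1, with O6 sitting on N1 as the negatively charged end, and `N#C/[CH:8]=[CH:9]/Cl`, an alkene with a cyano group on C8 and a chlorine on C9. The product is `N#C[C:4]1=[N:1][O:6][C@@H:8](C#N)[C@@H:9]1Cl`. Reading the drawings against each other, the C4-N1 triple bond drops to a double bond and the C9-C8 double bond drops to a single bond. The product ring has five members, made up of C4, N1, O6, C8 and C9. The chlorine ends up on the ring carbon next to C4, and the alkene's cyano group on the ring carbon next to O6.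

For somebody who wants to run this reaction, the drawings leave several things open. How high is the climb? Where along the bond changes does the top of the hill lie? How far has each of the two new bonds come at a given point of the path? Does the ring close in a single event, or is there a stop on the way?

Two conventions are needed for what comes next. On the bookkeeping of bonds and electrons, the bond orders are of Wiberg's kind, in the IAO basis and the charges are IAO charges. On the energies, what follows is electronic energy at B3LYP-D3(BJ)/def2-SVP in the gas phase wherever nothing else is named, with each barrier counted from the complex of the two partners.

Now the path, starting from the reactant end. The things to watch are the two gaps between the partners, the one from C4 to C9 and the one from O6 to C8, along with the energy at each spot. On the way up, at 25% of the stretch of the path in which the bonds change the electronic energy at B3LYP-D3(BJ)/def2-SVP in the gas phase is 17.3 kcal/mol above the complex of the two partners, with C4-C9 at 2.21 Å (bond order 0.25), O6-C8 at 2.38 Å (0.16).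

The next question is where the summit is. In the calculation, the transition state lies at 32% of the stretch of the path in which the bonds change, and judged by how far the bond changes have come, the transition state is early. The reacting atoms form a ring of five atoms there. The height of that summit comes out as a 17.9 kcal/mol barrier in electronic energy above the complex of the two partners at B3LYP-D3(BJ)/def2-SVP in the gas phase. A second method applied to the same geometries yields a 19.7 kcal/mol barrier in electronic energy above the complex of the two partners at ωB97M-V/def2-TZVP//B3LYP-D3(BJ)/def2-SVP in the gas phase.

How far along the stretch does each new bond reach its midpoint? For the carbon-carbon bond, C4-C9 is half changed at 40% of the stretch of the path in which the bonds change, and for the bond to oxygen, O6-C8 is half changed at 56% of that stretch. As for a stop on the way, the path runs in one stage.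

What remains is the product end, where the same two distances are worth reading again beside the energy. Close to the finish, at 97% of the stretch of the path in which the bonds change the electronic energy at B3LYP-D3(BJ)/def2-SVP in the gas phase is 20.8 kcal/mol below the complex of the two partners, with C4-C9 at 1.53 Å (bond order 0.96), O6-C8 at 1.64 Å (0.81).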